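`C[C@H](c1c(F)c(F)c(F)c(F)c1F)[CH:9]=[O+:7][BH3-:5]`

The reacting atoms lie at one end of a short chain. C9 is an aldehyde carbon: it bears one hydrogen and is joined to a stereogenic carbon, which in turn carries a methyl group, a hydrogen and a pentafluorophenyl group. O7, doubly bonded to C9, bears a formal positive charge and a single bond to B5. B5 bears a formal negative charge and three hydrogens, one of them named H5. The species as a whole is neutral, with its two formal charges on adjacent atoms. The step as drawn is `C[C@H](c1c(F)c(F)c(F)c(F)c1F)[CH:9]=[O+:7][BH3-:5]>>C[C@H](c1c(F)c(F)c(F)c(F)c1F)[CH2:9][O:7][BH2:5]`.

Setting the two sides against each other gives the bookkeeping. On the left, C9 has three neighbours; on the right it has four, and the new neighbour is H5. B5 has four neighbours on the left and three on the right: O7 and two hydrogens. H5 therefore changes its partner from boron to carbon, and it does so within one molecule: B5, O7 and C9 form a chain, and H5 passes from one end of that chain to the other. H5-C9 forms, B5-H5 breaks, and C9-O7 drops to a single bond. The formal charges are gone from the right-hand side, where O7 bears two single bonds and C9 is a methylene carbon. How high is the barrier to this transfer?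

No structure was relaxed in a solvent: each number there rests on single points at the gas-phase geometries and is set against the gas phase; energies are electronic, at B3LYP-D3(BJ)/def2-SVP, the barrier counted from the minimum at the reactant end of the path; 0.5 kcal/mol or less counts as about the same. The calculation assigns the transfer of H5 from B5 to C9 a barrier of 14.8 kcal/mol in the gas phase. The two ends of the path are `[BH3-:5][O+:7]=[CH:9][C@H](C)c1c(F)c(F)c(F)c(F)c1F` and `[BH2:5][O:7][CH2:9][C@H](C)c1c(F)c(F)c(F)c(F)c1F`. In acetonitrile the conductor-like model raises the barrier by 3.3 kcal/mol and SMD raises it by 3.7 kcal/mol. B5 and O7 are joined by a single line in both drawings. In toluene the conductor-like model raises the barrier by 1.8 kcal/mol and SMD raises it by 1.6 kcal/mol. Of the two solvents in the conductor-like model, acetonitrile gives the higher barrier, by 1.5 kcal/mol. The methyl group, the pentafluorophenyl group and the stereogenic carbon keep the same connections on both sides of the step. Charges are IAO charges. As drawn, B5 is the boron, H5 the hydrogen it passes to C9, O7 the oxygen and C9 the carbon of the carbonyl group, and at these atoms H5-C9 forms, B5-H5 breaks and C9-O7 drops to a single bond. At the transition state the named atoms bear about as much charge, signs aside, as at the reactant end of the path. Take 100 steps computed alike whose named atoms bear about as much charge, signs aside, at the transition state: acetonitrile in the conductor-like model lowers the barrier in 46 of them, leaves it about the same in 36 and raises it in 18; this step is among the 18 with the higher barrier; in SMD acetonitrile raises this step's barrier.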